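The question: for the step `C/[C:8]([CH3:4])=[CH:9]/[CH:5]=[N:7]/c1cc(F)cc(F)c1>>C[C:8](=[CH2:4])/[CH:9]=[CH:5]\[NH:7]c1cc(F)cc(F)c1`, how do the changing bonds stand at the transition state, and how high is the barrier?

The forecaster's first thought was that the hydrogen on C4 would travel to N7 in one cyclic motion. The step drawn here, read from left to right, is a [1,5] sigmatropic shift of hydrogen from a methyl group, cis to the imine carbon and facing the lone pair of nitrogen, to the nitrogen of a 1-azadiene, giving a dienamine. In the reactant C8 bears two methyl groups, and one of them is C4 with its hydrogen H4. C8 is double-bonded to C9, C9 is joined by a single bond to C5, and C5 is double-bonded to N7, which carries an aryl ring with two fluorines. As drawn, H4-N7 forms and H4-C4 breaks. C4-C8 rises to a double bond and C9-C5 rises to a double bond, while C8-C9 drops to a single bond and C5-N7 drops to a single bond.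

From these structures one would expect a real cost, since the hydrogen should have to pass between two atoms with no bond between them. The forecaster reasoned that the lone pair and electronegativity of nitrogen would make it a better hydrogen acceptor than a carbon terminus. It expected the fluorinated aryl group to stabilise anionic character developing at nitrogen. The forecaster judged the methyl group on C8 a spectator that would slightly stabilise the emerging alkene. These arguments led it to expect a barrier somewhat below that of an all-carbon shift.

For the geometry, both partial bonds should be stretched to roughly similar extents. The forecaster assumed that carbon-hydrogen bonds run longer than nitrogen-hydrogen bonds. It expected the breaking bond to C4 to be slightly longer than the forming bond to N7. The forecaster assumed a product close in energy to the reactant. It concluded that the hydrogen would be essentially half transferred, and that the transition state would therefore be central.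

How far has each bond to hydrogen stretched at the top of the path? The calculation begins from H4-C4 at 1.10 Å at the reactant end of the path. The optimised structure at the saddle of the path has H4-C4 at 1.40 Å at the transition state. The forecast of 1.40 Å for H4-C4 came out exactly right, which counts as a hit. On the nitrogen side the same structure has H4-N7 at 1.32 Å. The forecast of 1.30 Å for H4-N7 came out 0.02 Å too short, which counts as a hit. Then comes H4-N7 at 1.02 Å at the product end of the path.

Lengths alone leave open how the electrons have moved, so the bond orders and charges come next. The bond orders are of Wiberg's kind, in the IAO basis and the charges are IAO charges, at B3LYP-D3(BJ)/def2-SVP. For the two bonds to hydrogen, the calculation has a bond order of 0.44 for H4-N7 at the transition state and a bond order of 0.45 for H4-C4. Along the carbon chain stand a bond order of 1.34 for C4-C8, a bond order of 1.38 for C9-C5 and a bond order of 1.41 for C8-C9. The link from carbon to nitrogen has a bond order of 1.46 for C5-N7. The migrating atom carries 0.16 e on H4 at the reactant end of the path, then 0.22 e on H4 at the transition state. The carbon it departs from carries -0.39 e on C4 at the reactant end of the path, then -0.46 e on C4 at the transition state.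

What remains for the shape of the saddle point is the progress of each bond. H4-N7 stands at 50% of its change in bond order, and H4-C4 stands at 53% of its change in bond order. On average the two forming and breaking bonds stand at 51% of their change in bond order, with a synchronicity of 0.96 at the transition state. The blind forecast that the transition state would be central holds: the saddle point is central. H4-C4 and H4-N7 are about equally far along at the transition state. The path runs in one stage.

The energies close the answer. Unless something else is named, barriers are counted from the minimum at the reactant end of the path and given in electronic energy, in the gas phase, at ωB97M-V/def2-TZVP//B3LYP-D3(BJ)/def2-SVP. The step as a whole comes with a 2.0 kcal/mol reaction energy between the minima at the two ends of the path, in electronic energy at ωB97M-V/def2-TZVP//B3LYP-D3(BJ)/def2-SVP in the gas phase. The climb itself comes out as a barrier of 29.0 kcal/mol above the minimum at the reactant end of the path, in electronic energy at ωB97M-V/def2-TZVP//B3LYP-D3(BJ)/def2-SVP in the gas phase. The blind forecast of 32.0 kcal/mol for the barrier in electronic energy above the minimum at the reactant end of the path at ωB97M-V/def2-TZVP//B3LYP-D3(BJ)/def2-SVP in the gas phase came out 3.0 kcal/mol too high.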